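`c1(C[CH:3][S:8]c2ccc(cc2)C(C)C)ccc(Cl)cc1.[CH:6](C(=O)OC)=[CH2:5]`

The question is how high the barrier is, and how long the forming bond C3-C5 is at the transition state, in the step `c1(C[CH:3][S:8]c2ccc(cc2)C(C)C)ccc(Cl)cc1.[CH:6](C(=O)OC)=[CH2:5]>>[CH:6]([CH2:5][C@H:3](Cc1ccc(cc1)Cl)[S:8]c1ccc(C(C)C)cc1)C(=O)OC`.

The forecaster reasoned that the radical at C3 would be stabilized by the lone pair of the adjacent sulfur. It reasoned that part of this stabilization would be lost on addition. The step should therefore be less exothermic and somewhat slower than addition of a plain alkyl radical. On the other hand, the forecaster argued that donation from sulfur would raise the singly occupied orbital and make the radical fairly nucleophilic. The forecaster thought that this should suit the electron-poor acrylate. The ester group should lower the acceptor orbital of the alkene and should stabilize the product radical by delocalization. The forecaster assumed that the aromatic rings and the acrylate would attract each other before reaction. It expected part of that attraction to be gone at the saddle point, and that loss should raise the barrier slightly. The forecaster reasoned that the reduced exothermicity would put the transition state a little later than for a simple alkyl radical. It should be early all the same, and the forming C3-C5 bond should stay long.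

The change drawn is an attack of a carbon radical on an alkene bearing an acceptor group.

In the drawn product C3-C5 forms as the new bond and C5-C6 turns into a single bond, with the radical on C6 next to the ester group. S8 stays bonded to C3.

Both geometries and energies come from the neural network potential OrbMol v2. For the numbers, gas-phase electronic energy is meant, measured from the complex of the two partners.

The computation shows a 9.0 kcal/mol barrier. The blind guess of 10.0 kcal/mol for the barrier lay 1.0 kcal/mol too high. For the step as a whole there is a reaction energy of -19.6 kcal/mol, between the two end minima. One conformer and arrangement of the partners was followed, and a lower one may exist.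

The geometry comes next, with C5-C6 measuring 1.33 Å at the start of the path and S8-C3 at 1.71 Å at the path's start. Opposite these stand C5-C6 at 1.48 Å at the path's product end, S8-C3 at 1.82 Å at the end of the path and C3-C5 at 1.54 Å in the path's last minimum. In between lie C5-C6 at 1.36 Å at the transition state, S8-C3 at 1.73 Å at the saddle point and C3-C5 at 2.25 Å at the saddle point. The guess of 2.27 Å for C3-C5 proved 0.02 Å too long. The potential imitates ωB97M-V with def2-TZVPD.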